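Start with what is drawn. The reactant `[H]/[N:5]=[CH:1]/[C:3]1(C)C(O)N[C:9]1=O` is a four-membered lactam. Its quaternary carbon C3 carries a methyl group and a pendant aldimine, made of C1 and N5, and N5 still has its hydrogen. C3 is also bonded to the lactam carbonyl carbon C9. On the other side of C3 sits the ring carbon with the hydroxyl group, and the ring nitrogen links that carbon to C9. The product `C[C:3]1=[CH:1][NH:5][C:9](=O)NC1O` is a six-membered ring in which C9 lies between two nitrogens. To get there, N5-C9 forms and C9-C3 breaks. C3-C1 rises to a double bond and N5-C1 drops to a single bond. The acyl carbon therefore moves from C3 to N5, and N5, C1, C3 and C9 make up a ring of four atoms at the transition state.

From the structures alone, the forecaster reasoned that the lone pair on N5 should attack C9 as a nucleophile. It reasoned that C9-C3 would have grounds to lengthen only once the contact between N5 and C9 had developed. Bond making was therefore expected to run ahead of bond breaking. The forecaster pictured a compressed, bicyclic-looking region on the way, so that the path would have a two-stage character around a single transition state. The transition state was expected to sit midway along the path. On the height of the climb, the forecaster argued that an imine nitrogen would be a weak nucleophile, that the four-atom arrangement would cost energy, and that the shift would have to twist the pi system out of conjugation. It thought that the opening of the small ring would give some of that cost back.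

Now walk the path. Two conventions are needed before any value appears: the level is B3LYP-D3(BJ)/def2-SVP in the gas phase and the energies are given in electronic energy, unless something else is named; a barrier is counted from the minimum at the reactant end of the path; and bond orders are Wiberg bond orders in the IAO basis.

On the way up, the thing to watch is the distance from N5 to C9 set beside the bond from C9 to C3: at 26% of the stretch of the path in which the bonds change the electronic energy at B3LYP-D3(BJ)/def2-SVP in the gas phase is 42.6 kcal/mol above the minimum at the reactant end of the path, with N5-C9 at 2.14 Å (bond order 0.17), C9-C3 at 2.02 Å (0.58).

What is the top of the hill worth? The path's own summit corresponds to a barrier in electronic energy above the minimum at the reactant end of the path at B3LYP-D3(BJ)/def2-SVP in the gas phase that comes to 49.7 kcal/mol. Single points on the same geometries return a barrier in electronic energy above the minimum at the reactant end of the path at ωB97M-V/def2-TZVP//B3LYP-D3(BJ)/def2-SVP in the gas phase that comes to 54.4 kcal/mol. On the height, the blind forecast of 38.0 kcal/mol for the barrier in electronic energy above the minimum at the reactant end of the path at B3LYP-D3(BJ)/def2-SVP in the gas phase lies 11.7 kcal/mol under the calculated value.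

Where does that summit sit? The blind forecast that the transition state would be central holds: judged by how far the bond changes have come, the transition state is central.

Next, the sequence of the two bonds at C9. The forecast that N5-C9 would change before C9-C3 along the path is one that the numbers lean against: the bond orders on the way up put the breaking of C9-C3 ahead, though not by enough on every measure for a firm call.

As for the outline of the whole path, the forecast that the path would run in two stages does not hold: the path runs in one stage.

What remains is the product end, where the six-membered ring is in place and the same two distances tell how the acyl carbon is attached: at 99% of the stretch of the path in which the bonds change the electronic energy at B3LYP-D3(BJ)/def2-SVP in the gas phase is 2.7 kcal/mol below the minimum at the reactant end of the path, with N5-C9 at 1.43 Å (bond order 0.96), C9-C3 at 2.66 Å (0.01).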